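`[H]/[N:3]=[C:2](N)\[CH:1]=[CH:6]\N`

One bond has to be made here, C6-N3, and no bond is cut outright. The other three changes are shifts of bond order along the chain that links the two ends. The starting material is `[H]/[N:3]=[C:2](N)\[CH:1]=[CH:6]\N`, an open chain in which the imine nitrogen N3 is doubly bonded to C2, C2 is singly bonded to C1, and C1 is doubly bonded to C6. C2 and C6 each carry an amino group, and these two groups stay where they are throughout. The product is `N[C:2]1=[CH:1][C@H:6](N)[NH:3]1`, a four-membered ring made of N3, C2, C1 and C6.

Reading the two drawings side by side, the bookkeeping is simple. C6-N3 forms and closes the ring. C1-C6 drops to a single bond. C2-C1 rises to a double bond. C2-N3 drops to a single bond. N3 keeps its hydrogen, and C6 ends up as a carbon with four single bonds, bearing its amino group, its hydrogen, C1 and N3. At the saddle point the reacting atoms form a ring of four atoms, the same four that make up the product ring.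

That leaves the questions a drawing cannot settle. How high is the climb for closing this ring? Where along the bond changes does the top of the hill sit? How far apart are C6 and N3 at the two ends of the stretch, and what has the energy done by then? Does anything stop along the way?

Two conventions are needed for the walk along the path. For the energies, what follows is electronic energy at B3LYP-D3(BJ)/def2-SVP in the gas phase wherever nothing else is named, with each barrier counted from the minimum at the reactant end of the path. For the bonding, bond orders are Wiberg bond orders in the IAO basis.

Start at the reactant end and look at the gap between the chain's two termini, the carbon C6 and the imine nitrogen N3. In the calculation, at 3% of the stretch of the path in which the bonds change the electronic energy at B3LYP-D3(BJ)/def2-SVP in the gas phase is 26.0 kcal/mol above the minimum at the reactant end of the path, with C6-N3 at 2.48 Å (bond order 0.10).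

Next comes the question of the summit. On the position of the top, the transition state lies at 51% of the stretch of the path in which the bonds change. The new bond itself can be placed on the same scale: C6-N3 reaches half of its change at 48% of that stretch. Judged by how far the bond changes have come, the transition state is central. As for any stop on the way, the path runs in one stage.

Now the height. The ring closure has a barrier in electronic energy above the minimum at the reactant end of the path at B3LYP-D3(BJ)/def2-SVP in the gas phase that comes to 43.9 kcal/mol. A second energy evaluation on the same geometries yields a barrier in electronic energy above the minimum at the reactant end of the path at ωB97M-V/def2-TZVP//B3LYP-D3(BJ)/def2-SVP in the gas phase that comes to 44.2 kcal/mol.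

What remains is the far side of the hill. The thing to watch there is again the C6 to N3 distance, now inside a ring that is all but drawn, and the energy that goes with it. Near the product end, at 98% of the stretch of the path in which the bonds change the electronic energy at B3LYP-D3(BJ)/def2-SVP in the gas phase is 32.4 kcal/mol above the minimum at the reactant end of the path, with C6-N3 at 1.63 Å (bond order 0.84).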